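Start with the groups that sit on the reacting atoms in this drawing: `C/[N+:2]([CH2-:8])=[CH:6]\C#N.C[Se][CH:4]=[CH2:3]>>C[Se][C@@H:4]1[C@@H:6](C#N)[N:2](C)[CH2:8][CH2:3]1`. The step drawn here, read from left to right, is a 1,3-dipolar cycloaddition of an azomethine ylide to an alkene.

Which molecule is which? The ylide is `[CH2-:8]/[N+:2](C)=[CH:6]/C#N`, and the alkene is `[CH2:3]=[CH:4][Se]C`. In the ylide, N2 stands in the middle of the three-atom chain C8, N2, C6. N2 carries a formal plus charge and a methyl group, and it is drawn with a double bond to C6. C8 is a methylene end with a formal minus charge. C6 holds one hydrogen and the cyano group. What about the alkene? Its double bond runs between C4 and C3. C3 is a plain methylene end with two hydrogens. C4 has one hydrogen and a selenium atom, and that selenium carries a methyl group.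

Which bonds change, then? Two bonds form, and you can read both off the labels. C6-C4 forms between the cyano-bearing carbon of the ylide and the selenium-bearing carbon of the alkene. C8-C3 forms between the two methylene ends. C4-C3 drops to a single bond, and so does N2-C6.

What is new in the product, `C[Se][C@H:4]1[CH2:3][CH2:8][N:2](C)[C@@H:6]1C#N`? It has a five-membered ring of four carbons and one nitrogen, and N2 has no formal charge. C4 bears the selenium group and one hydrogen, C6 bears the cyano group and one hydrogen, and both are drawn as stereocentres. C8 and C3 are ring methylenes. The transition state of this step has the exo shape.

On geometries from B3LYP-D3(BJ)/def2-SVP throughout: electronic energies in the gas phase, with barriers from the complex of the two partners. Counted from the separated molecules this step's barrier at B3LYP-D3(BJ)/def2-SVP is negative, -2.6 kcal/mol: the two first bind to a complex 6.5 kcal/mol below them, and the saddle point still lies below where they started; so the barriers here count from that complex. Keep basis-set superposition in mind: with a double-zeta basis, partners that sit close use each other's basis functions, so the complex and the saddle point both come out a few kcal/mol too low relative to the separated molecules. This step's barrier reads 3.9 kcal/mol at B3LYP-D3(BJ)/def2-SVP and 5.4 kcal/mol at B3LYP-D3(BJ)/def2-TZVP, a move by +1.5 kcal/mol. Over 308 steps of the class, computed alike, that change has a median of +1.4 kcal/mol; its middle eight tenths run from +0.8 kcal/mol to +1.9 kcal/mol: this step lies inside that span. For a next step of this class computed alike: add the class's median to the barrier at B3LYP-D3(BJ)/def2-SVP and allow for 0.6 kcal/mol: in eight of ten or more of these steps the sum lay that near the barrier at B3LYP-D3(BJ)/def2-TZVP. For this step the sum is 5.3 kcal/mol and the barrier at B3LYP-D3(BJ)/def2-TZVP 5.4 kcal/mol: 0.1 kcal/mol apart, within the allowance; without the median added the miss is 1.5 kcal/mol; this step is itself among the 308 steps counted.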